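Notes to self, one pair of reactions.

`CCC[C:6]#[N+:2][S-:3].FC(F)(F)[C:1]#[CH:8]>>CCC[c:6]1[n:2][s:3][cH:8][c:1]1C(F)(F)F`

`CCC[C:6]#[N+:2][S-:3].c1ccc([C:1]#[CH:8])nc1>>CCC[c:6]1[n:2][s:3][cH:8][c:1]1-c1ccccn1`

One class holds both reactions shown: taken from left to right as drawn, either one is a 1,3-dipolar cycloaddition of a nitrile sulfide to an alkyne.

One thing separates the two drawings: the group on C1, a trifluoromethyl group in the trifluoromethyl member and a 2-pyridyl group, bonded through the ring carbon next to the ring nitrogen, in the 2-pyridyl member. The left-hand side of each reaction holds two molecules. One is the same in both members: a nitrile sulfide with a propyl group on C6, C6 triply bonded to N2, N2 carrying the formal positive charge and bonded to S3, S3 carrying the formal negative charge. The other is a terminal alkyne, C1 triply bonded to C8, with the hydrogen on C8. The right-hand side is a single molecule with a five-membered ring. In both members C6-C1 forms and S3-C8 forms, closing that ring through C6, N2, S3, C8 and C1. No bond breaks outright; the triple bonds between C6 and N2 and between C1 and C8 have become ring bonds, and the formal charges on N2 and S3 are gone. The changed group stands directly on C1 on each side: on an atom whose bonds change, in the alkyne and in the ring, where C1 lies between C6 and C8.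

The level B3LYP-D3(BJ)/def2-SVP and electronic energy are common to the four reaction energies; either member's reaction energy is a difference between the separate, relaxed molecules of the two sides: right-hand side less left-hand side; the four numbers rest on the structures optimised in the gas phase; reaction energies are ranked with their signs, the more negative being the lower, and not ranked at 1.0 kcal/mol or less apart.

The reaction energies in the gas phase are -88.0 kcal/mol (the trifluoromethyl member) and -82.7 kcal/mol (the 2-pyridyl member), so that the trifluoromethyl member lies 5.3 kcal/mol lower.

The trifluoromethyl member's reaction energy in a conductor-like polarizable continuum model of acetonitrile amounts to -82.7 kcal/mol, the 2-pyridyl member's to -76.4 kcal/mol; the trifluoromethyl member's reaction energy is the lower of the two, by 6.3 kcal/mol.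

The difference, the 2-pyridyl member's reaction energy less the trifluoromethyl member's, is itself a reaction energy: that of a formal exchange, the 2-pyridyl member's reaction run forwards and the trifluoromethyl member's run backwards.

The shifts from the gas phase to the conductor-like model of acetonitrile are +5.3 kcal/mol (the trifluoromethyl member) and +6.3 kcal/mol (the 2-pyridyl member); the difference between the two changes by 1.0 kcal/mol, from +5.3 kcal/mol to +6.3 kcal/mol.

The count for this class covers 363 pairs built from 281 reactions: by size, reaction energies shift by 3.5 kcal/mol in the median and differences change by 0.4 kcal/mol; eight in ten differences change by no more than 1.0 kcal/mol; a lower member can be named in the gas phase in 186 pairs: in the conductor-like model of acetonitrile the same member is lower in 168, the other in 6, and the call is too close in 12; that count includes this pair.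

For a pair of the class that was not counted, take the difference in the conductor-like model of acetonitrile to be its value in the gas phase: within 1.0 kcal/mol of that value eight times out of ten; in 168 of the 186 ranked pairs the lower member stays the same; for a single reaction energy the median shift is 3.5 kcal/mol, two times the difference's 0.4 kcal/mol or more; agreement between the two settings is counted; the accuracy of the continuum model is a separate matter.

This pair: a change of 1.0 kcal/mol in the difference, within the 1.0 kcal/mol that covers eight pairs in ten; the ranking is the same both times: the trifluoromethyl member lies lower in the gas phase and in the conductor-like model of acetonitrile.

How often such an estimate holds was counted on some computed cases of the class; for further cases it may hold less often.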